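Question: in `O=[N+]([O-])c1cccc([C:9]#[N+:8][O-:4])c1.COC(=O)[C:6]#[C:3]C(F)(F)F>>COC(=O)[c:6]1[c:9](-c2cccc([N+](=O)[O-])c2)[n:8][o:4][c:3]1C(F)(F)F`, which bonds have to be made, which are gone, between which labelled atoms, and what sits at those atoms?

The bonds to be made are C9-C6 and O4-C3, and no bond is broken outright as drawn. The step drawn here, read from left to right, is a 1,3-dipolar cycloaddition of a nitrile oxide to an alkyne.

On the left stands the nitrile oxide `O=[N+]([O-])c1cccc([C:9]#[N+:8][O-:4])c1`, a benzene ring that carries a nitro group and, meta to it, the nitrile oxide unit. In that unit C9 is joined to the benzene ring and triple-bonded to N8, N8 carries a formal positive charge, and O4, singly bonded to N8, carries a formal negative charge. Its partner is the alkyne `COC(=O)[C:6]#[C:3]C(F)(F)F`, in which C6 and C3 are joined by a triple bond. C6 bears a methyl ester group and C3 bears a trifluoromethyl group, and neither alkyne carbon carries a hydrogen.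

On the right stands one molecule, the isoxazole `COC(=O)[c:6]1[c:9](-c2cccc([N+](=O)[O-])c2)[n:8][o:4][c:3]1C(F)(F)F`, with a five-membered ring. C9-C6 joins the carbon of the nitrile oxide unit to the alkyne carbon with the ester group. O4-C3 joins the oxygen to the alkyne carbon with the trifluoromethyl group. C9-N8 and C6-C3 are triple on the left, and on the right each is a ring bond. The formal charges on N8 and O4 are gone on the product side, and N8 carries no substituent.

By reaction energy is meant the difference between the separate, relaxed molecules of the two sides; one set of geometries, optimised at B3LYP-D3(BJ)/def2-SVP, serves both levels; the comparison is of electronic energies in the gas phase. From B3LYP-D3(BJ)/def2-SVP to B3LYP-D3(BJ)/def2-TZVP this step's reaction energy goes from -85.0 kcal/mol to -77.4 kcal/mol; the shift is +7.6 kcal/mol. Over 231 counted steps of this class, shifts run from +5.4 kcal/mol to +7.7 kcal/mol in eight cases of ten, with a median of +6.5 kcal/mol; among those counted, this step lies inside that span. For a further step in this class, the estimate of the reaction energy at B3LYP-D3(BJ)/def2-TZVP is the value at B3LYP-D3(BJ)/def2-SVP plus 6.5 kcal/mol, allowing 1.2 kcal/mol, that span's farthest reach from its median; the margin tells how well the one level can stand in for the other in this class, not how accurate either is. Worked on this step, -85.0 kcal/mol plus 6.5 kcal/mol makes -78.5 kcal/mol, against -77.4 kcal/mol at B3LYP-D3(BJ)/def2-TZVP; 1.1 kcal/mol apart, inside the margin. This step's reaction energy is better taken from ωB97M-V/def2-TZVP, which on the same geometries gives -89.1 kcal/mol.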